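`Fc1c(F)c(F)c(/[CH:3]=[CH:2]/[CH2:1][O:9][C:4](C(Cl)(Cl)Cl)=[NH:7])c(F)c1F`

The ring of six atoms in which the bonds change runs from N7 through C4, O9, C1 and C2 to C3, and N7 and C3 are its two open ends in the reactant: `Fc1c(F)c(F)c(/[CH:3]=[CH:2]/[CH2:1][O:9][C:4](C(Cl)(Cl)Cl)=[NH:7])c(F)c1F>>Fc1c(F)c(F)c([C@H:3]([NH:7][C:4](C(Cl)(Cl)Cl)=[O:9])[CH:2]=[CH2:1])c(F)c1F`. The reactant is an open-chain imidate. C4 carries a trichloromethyl group, a double bond to N7 and a single bond to O9, and N7 bears one hydrogen. O9 leads on to the methylene carbon C1, C1 is joined to C2, and C2 and C3 share a double bond with a trans arrangement. C3 bears one hydrogen and a pentafluorophenyl ring. In one step N7-C3 forms and O9-C1 breaks, and the six atoms of the ring lie as a chair at the saddle point. In the same step C2-C3 drops to a single bond and C1-C2 rises to a double bond, while N7-C4 drops to a single bond and C4-O9 rises to a double bond. The product is a secondary amide with a terminal vinyl group: C3 is now a stereocentre bonded to N7, and C4 is a carbonyl carbon. We have computed 39 reactions of this reaction's class ourselves and counted them into a card (a summary in numbers, counted over reactions of one class); as drawn, each of them is a [3,3]-sigmatropic rearrangement of an allylic imidate to an amide (the Overman type); all of them start from an allyl trifluoroacetimidate with an (E) aryl or hetaryl group, or a (Z) aryl or hetaryl group on the far end carbon of the allyl part, or an allyl trichloroacetimidate with an (E) aryl or hetaryl group on the far end carbon of the allyl part; where a reaction has more than one path, the card counts the one that passes through a chair-shaped saddle point. A barrier counts from the minimum at the reactant end of the path; all energies are electronic, at ωB97M-V/def2-TZVP//B3LYP-D3(BJ)/def2-SVP in the gas phase. Half of the card's barriers lie under 32.5 kcal/mol, half over it; the middle eight tenths reach from 28.1 kcal/mol to 35.8 kcal/mol. Tried on its own members, each left out in turn, the median of the others misses the calculated barrier by 3.2 kcal/mol on the mean; 10% of these estimates lie within two kcal/mol. For this reaction the estimate, the median of the other members, is 32.3 kcal/mol. For this reaction the calculation gives a barrier of 36.6 kcal/mol. Held against the range that eight in ten of the card's barriers fill, this barrier lies over its upper end. The estimate missed by 4.3 kcal/mol, too low; that is larger than the card's mean error of 3.2 kcal/mol. At the saddle point, for N7-C3 eight of ten of the card's reactions have 2.23 Å to 2.30 Å, the card estimates 2.26 Å, and the calculation gives 2.23 Å; for O9-C1 eight of ten of the card's reactions have 2.05 Å to 2.11 Å, the card estimates 2.07 Å, and the calculation gives 2.07 Å.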